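`C=[C:4]1[O:6][C:8](=O)[C@@:7]1(C)c1ccccn1`

C7-C8 and O6-C4 are the two bonds to ask about in `C=[C:4]1[O:6][C:8](=O)[C@@:7]1(C)c1ccccn1>>C=[C:4]=[C:7](C)c1ccccn1.O=[C:8]=[O:6]`.

As drawn, from left to right, this step is a loss of carbon dioxide from a 4-alkylidene beta-lactone to an allene.

What is the molecule on the left? It holds a four-membered lactone ring and a separate pyridine ring. The lactone ring runs from C4 through O6, C8 and C7 and back to C4.

What sits at these atoms? C4 carries a methylene group through a double bond outside the ring. C8 is the carbonyl carbon, with its own doubly bonded oxygen. C7 carries a methyl group and the pyridine ring, joined through the carbon next to the ring nitrogen, and C7 is the stereocentre of the drawing.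

What stands on the right? There are two molecules. One is the allene, a chain of three carbons with C4 in the middle, double-bonded to the methylene carbon and to C7; it has no stereocentre. The other is carbon dioxide, with C8 between O6 and the former carbonyl oxygen.

Which bonds are gone, and which are new? C7-C8 breaks and O6-C4 breaks, and the lactone ring is lost with them. No new pair of atoms is joined. C7-C4 rises to a double bond, and C8-O6 rises to a double bond.

By reaction energy is meant the difference between the separate, relaxed molecules of the two sides; the energies are electronic, in the gas phase; one set of geometries, optimised at B3LYP-D3(BJ)/def2-SVP, serves both levels.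

From B3LYP-D3(BJ)/def2-SVP to B3LYP-D3(BJ)/def2-TZVP this step's reaction energy goes from -2.1 kcal/mol to -8.3 kcal/mol: a shift of -6.2 kcal/mol.

Within the class, over 60 counted steps, the same change of level shifts the reaction energy by -6.2 kcal/mol in the median, by -7.3 kcal/mol to -5.8 kcal/mol in eight of ten; this step, one of those counted, lies inside that span.

Given a further step of the class, the class's rule gives that step's reaction energy at B3LYP-D3(BJ)/def2-TZVP as the one at B3LYP-D3(BJ)/def2-SVP less 6.2 kcal/mol, allowing 1.1 kcal/mol (how far that span reaches from its median); the margin is on the shift between the two levels alone, not on how accurate either level is.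

Worked on this step, -2.1 kcal/mol less 6.2 kcal/mol makes -8.3 kcal/mol: the value at B3LYP-D3(BJ)/def2-TZVP, to the tenth.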